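Let's begin with what the two paths share. Both start from the same pair of molecules, the aryl azide `Clc1ccc([N:9]=[N+:3]=[N-:6])cc1` and the alkyne `COC(=O)C[C:1]#[CH:7]`. Look at the azide: a chain of three nitrogens, with the chlorophenyl ring on N9, a formal positive charge on N3 in the middle, and a formal negative charge on N6 at the free end. Now the alkyne: C1 and C7 are joined by the triple bond, C7 carries its hydrogen, and C1 carries the methylene group that leads to the methyl ester. Both paths end in a five-membered ring of three nitrogens and two carbons. Two bonds form in each path, and no bond breaks.

Where, then, is the fork? It lies in which end of the azide chain meets which carbon. One way is the substituted carbon at substituted nitrogen path, `Clc1ccc([N:9]=[N+:3]=[N-:6])cc1.COC(=O)C[C:1]#[CH:7]>>COC(=O)C[c:1]1[n:9](-c2ccc(Cl)cc2)[n:3][n:6][cH:7]1`. Here N9-C1 and N6-C7 form, and the ester side chain ends up on the ring carbon bonded to the nitrogen that bears the aryl ring. The other way is the substituted carbon at terminal nitrogen path, `Clc1ccc([N:9]=[N+:3]=[N-:6])cc1.COC(=O)C[C:1]#[CH:7]>>COC(=O)C[c:1]1[n:6][n:3][n:9](-c2ccc(Cl)cc2)[cH:7]1`. Here N9-C7 and N6-C1 form, and the side chain ends up on the ring carbon bonded to N6.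

So you have the same two molecules and two different products. What is open? Which path has the lower barrier, and by how much? How far have the new bonds come at each transition state? How is charge spread over the reacting atoms there?

Before you follow the paths, a word on terms: by bond order is meant the Wiberg bond order in the IAO basis, by charge the IAO charge, at B3LYP-D3(BJ)/def2-SVP. How far along is each transition state? The transition state is early in both paths.

Follow the substituted carbon at substituted nitrogen path, where N9 meets C1 and N6 meets C7. You find C1 with a charge of 0.01 e at the transition state of the substituted carbon at substituted nitrogen path and C7 with a charge of -0.21 e. Now take the substituted carbon at terminal nitrogen path, where N9 meets C7 and N6 meets C1. You find C1 with a charge of -0.03 e at the transition state of the substituted carbon at terminal nitrogen path and C7 with a charge of -0.18 e.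

A word on the energies: the level is ωB97M-V/def2-TZVP//B3LYP-D3(BJ)/def2-SVP in the gas phase, the energies are given in electronic energy and a barrier is counted from the separated molecules, unless something else is named. How high is each barrier, and how far apart are the two? Going from the substituted carbon at terminal nitrogen path to the substituted carbon at substituted nitrogen path lowers the barrier in electronic energy above the separated molecules at ωB97M-V/def2-TZVP//B3LYP-D3(BJ)/def2-SVP in the gas phase by 3.0 kcal/mol, from 19.9 kcal/mol to 16.9 kcal/mol. In the calculation, the substituted carbon at substituted nitrogen path is favoured over the substituted carbon at terminal nitrogen path, of the paths computed.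

Where do the two transition states differ? Take N9, the nitrogen that bears the aryl ring: the charge on N9 at the transition state of the substituted carbon at terminal nitrogen path, -0.17 e, is more positive than that at the transition state of the substituted carbon at substituted nitrogen path, -0.20 e. Next comes the balance between the two forming bonds: the synchronicity at the transition state of the substituted carbon at terminal nitrogen path, 0.98, is larger than that at the transition state of the substituted carbon at substituted nitrogen path, 0.88. Bond by bond, N6-C1 and N9-C7 are about equally far along at the transition state of the substituted carbon at terminal nitrogen path. And what do the two transition states share? The two paths are about the same in the mean share of their change in bond order that the two forming bonds have made and the charge on N6, all at the transition state.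

What about the products? The reaction energy in electronic energy between the separate, relaxed molecules of the two sides at ωB97M-V/def2-TZVP//B3LYP-D3(BJ)/def2-SVP in the gas phase on the substituted carbon at terminal nitrogen path, -74.8 kcal/mol, is lower than that on the substituted carbon at substituted nitrogen path, -73.1 kcal/mol. One last look at the barriers: the barrier in electronic energy above the separated molecules at B3LYP-D3(BJ)/def2-SVP in the gas phase on the substituted carbon at substituted nitrogen path, 10.1 kcal/mol, is lower than that on the substituted carbon at terminal nitrogen path, 14.2 kcal/mol.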